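A: The forecaster thought of a shift of an ethyl carbon from oxygen onto the neighbouring nitrogen, with nothing entering or leaving.

B: Let me read the structures myself. The reactant is `C[N:9](C(N)=O)[O:2][CH2:6]C`, the product `C[N+:9](C(N)=O)([O-:2])[CH2:6]C`. C6 is the methylene carbon of the ethyl group. In the reactant it is bonded to O2, and O2 is bonded to N9. In the product C6 is bonded to N9, which carries a formal positive charge, and O2 carries a formal negative charge.

A: So two bonds change. C6-N9 forms. C6-O2 breaks. The three reacting atoms make a ring of three at the transition state.

B: What did the forecaster make of that ring?

A: The forecaster pictured C6 bridging O2 and N9, partly detached from both. It reasoned that such a three-centred shift would be electronically disfavoured, and that this alone should push the barrier up.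

B: And the two sides?

A: The forecaster reasoned that the neutral reactant should lie below a product with separated charges. It argued that the positive nitrogen would sit beside the carbonyl group, and that the gas phase would offer the charges no help. The forecaster concluded that the barrier should exceed this energy difference plus the cost of the small ring.

B: From that, the look of the transition state?

A: The forecaster inferred that the transition state would be late, since it expected the product to lie above the reactant. On the lengths, it reasoned that both partial bonds to C6 should come out close together over the short base of the ring. It expected the forming bond to be the somewhat longer of the pair, since it thought of nitrogen as the larger atom.

B: Now the geometry of the saddle point.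

A: The calculation gives lengths of 1.93 Å for C6-N9 and 2.00 Å for C6-O2 at the transition state. The forecaster's guess that the forming bond would be the longer of the pair does not hold.

B: How far has each bond changed there? Say what the measures are.

A: As to the measures, the bond orders are of Wiberg's kind, in the IAO basis and the charges are IAO charges, at B3LYP-D3(BJ)/def2-SVP on the data set's geometries. The calculation gives C6-N9 with a bond order of 0.41 at the transition state and C6-O2 with a bond order of 0.33. On each bond's share: C6-N9 has made 45% of its change in bond order, and C6-O2 has made 68% of its change in bond order. On both at once: on average the two forming and breaking bonds stand at 56% of their change in bond order.

B: And the charges on the three ring atoms?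

A: The calculation gives a charge of 0.01 e on N9, a charge of 0.03 e on C6 and a charge of -0.58 e on O2.

B: Then the energies. The convention, please.

A: For what comes now, the level is B3LYP-D3/TZVP in the gas phase and the energies are given in electronic energy, unless something else is named; a barrier is counted from the reactant as the data set optimised it on its own. The RGD1 data set gives the energies, at B3LYP-D3/TZVP; ours, on the set's geometries, are the bond orders and charges, at B3LYP-D3(BJ)/def2-SVP; the set assigned the saddle point to this reaction with a trained classifier, and it reports no path followed from it at a DFT level. For the forward reaction the calculation gives a barrier of 81.3 kcal/mol in electronic energy at B3LYP-D3/TZVP in the gas phase (above the reactant as the data set optimised it on its own).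

B: How do the two sides compare?

A: The calculation gives a 13.5 kcal/mol reaction energy in electronic energy at B3LYP-D3/TZVP in the gas phase (between the molecules of the two sides, each as the data set optimised it on its own). For the back reaction it gives a 67.8 kcal/mol reverse barrier in electronic energy at B3LYP-D3/TZVP in the gas phase (above the product as the data set optimised it on its own).

B: Item by item, then. The barrier?

A: On the barrier: the blind forecast of 50.0 kcal/mol for the barrier in electronic energy at B3LYP-D3/TZVP in the gas phase (above the reactant as the data set optimised it on its own) came out 31.3 kcal/mol too low.

B: The character of the saddle point?

A: On its position: the blind forecast that the transition state would be late does not hold: the saddle point is central.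

B: The forming bond?

A: On its length: the blind forecast of 2.05 Å for C6-N9 at the transition state came out 0.12 Å too long, which counts as a hit.

B: The breaking bond?

A: On its length: the forecast of 1.95 Å for C6-O2 came out 0.05 Å too short, which counts as a hit.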